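The step as drawn: `[CH2:7]=[C:6]1C[C@@](c2ccccc2)(OC1=O)C.[CH:1]1CCCCC1>>C1[CH:1]([CH2:7][C:6]2C(=O)O[C@@](C)(C2)c2ccccc2)CCCC1`. The substrate holds a five-membered ring with an ester group in it. C6 is a member of that ring; it bears the carbonyl carbon of the ester group on one side, a ring methylene on the other, and C7 as an exocyclic methylene. Beyond the ring methylene stands the ring carbon with the methyl group and the phenyl group, and that carbon is bonded to the ring oxygen. C1 is the radical carbon of the cyclohexyl radical; it carries one hydrogen and two ring neighbours.

The drawing shows an addition of a carbon radical at the methylene carbon of an alkene that bears a carbonyl group.

Which bonds change between the two sides? C7-C1 forms. C7-C6 becomes single. In the product as drawn, the radical carbon is C6, next to the carbonyl carbon.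

How far apart do C7 and C1 stand at the transition state? The optimised structure shows C7-C1 of length 2.38 Å at the transition state, beside C7-C1 measuring 1.55 Å at the product end of the path.

And the C7-C6 bond: how much has it stretched at the saddle point? The computed values are a C7-C6 distance of 1.32 Å in the path's first minimum, a C7-C6 distance of 1.34 Å at the saddle point and a C7-C6 distance of 1.48 Å at the product end of the path.

How high is the barrier to reach this arrangement? For the energies, gas-phase electronic energy is meant, measured from the complex of the two partners. A neural network potential named OrbMol v2 supplied both energies and geometries. The addition of C1 to C7 has a barrier of 2.2 kcal/mol. Just one starting arrangement and conformer of the partners was followed.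

Where does the step finish on the energy scale? The whole step comes with a reaction energy of -32.4 kcal/mol, between the two end minima. The potential imitates ωB97M-V in def2-TZVPD.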